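`CCO[C:6]1=[CH:5][CH:4]=[CH:9][C@:3]1(C)[CH:1]=O`

The ring of the reactant has five members. C3 is its quaternary corner and carries a methyl group and the formyl carbon C1. Next to it stands C6, which bears an ethoxy group and a double bond to C5. The second ring double bond joins C4 and C9, and C9 links back to C3. The reaction as drawn is `CCO[C:6]1=[CH:5][CH:4]=[CH:9][C@:3]1(C)[CH:1]=O>>CCO[C@@:6]1([CH:1]=O)[CH:5]=[CH:4][CH:9]=[C:3]1C`. As drawn, from left to right, this step is a [1,5]-sigmatropic shift of an acyl group around a cyclopentadiene ring.

Which bonds change? C1-C6 forms and C1-C3 breaks. In the drawn product C6 carries the ethoxy and formyl groups, and C3 keeps the methyl group. C3-C9 rises to a double bond and C5-C4 rises to a double bond. C6-C5 drops to a single bond and C4-C9 drops to a single bond.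

What should such a shift look like? From the structures one would expect a single cyclic transition state with C1 bonded in part to both C3 and C6. The forecaster reasoned that no intermediate would form and that the two bond changes would run together in one stage. It argued that the formyl carbon could accept electron density from the ring and that this would keep the barrier down. It reasoned that losing the conjugation of the ethoxy oxygen with the diene should make the forward direction uphill. The new quaternary centre bearing the ethoxy and formyl groups was thought to add to the barrier. The forecaster judged that the transition state should be central.

Now the path itself. Here the level is B3LYP-D3(BJ)/def2-SVP in the gas phase, energies are told in electronic energy and a barrier is measured from the minimum at the reactant end of the path, save where something else is named. Bond orders are Wiberg bond orders in the IAO basis and charges are IAO charges. The atom to watch is C1, with its bonds C1-C3 and C1-C6. 26% into the stretch of the path in which the bonds change, the electronic energy at B3LYP-D3(BJ)/def2-SVP in the gas phase stands at 7.3 kcal/mol above the minimum at the reactant end of the path; C1-C6 is 2.16 Å long (bond order 0.11), C1-C3 is 1.61 Å long (0.82).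

Where does the transition state lie? The transition state lies at 59% of the stretch of the path in which the bonds change.

How far have the two bonds come at that point? The blind forecast that the transition state would be central holds: the two forming and breaking bonds have made 55% of their change in bond order at the transition state, on average: by that measure (under 40% early, over 60% late) it is central; where it lies on the way, in per cent of the stretch, is another measure.

How high is the barrier? The calculation arrives at a barrier that comes to 18.5 kcal/mol in electronic energy above the minimum at the reactant end of the path at ωB97M-V/def2-TZVP//B3LYP-D3(BJ)/def2-SVP in the gas phase. The path itself shows a barrier that comes to 17.9 kcal/mol in electronic energy above the minimum at the reactant end of the path at B3LYP-D3(BJ)/def2-SVP in the gas phase. The blind forecast of 24.0 kcal/mol for the barrier in electronic energy above the minimum at the reactant end of the path at B3LYP-D3(BJ)/def2-SVP in the gas phase was 6.1 kcal/mol too high.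

What of the sequence of the two bonds? C1-C6 reaches half of its change at 60% of the stretch of the path in which the bonds change, and C1-C3 reaches half of its change at 53% of that stretch. The blind forecast that the two bonds would change together along the path has the numbers leaning against it: they put the breaking of C1-C3 ahead, though not by enough on every measure for a firm call.

In how many stages do the bonds change? The forecast that the path would run in one stage holds: along the path the bonds change in one stage.

Beyond the transition state, C1 is again the atom to watch. 76% into the stretch of the path in which the bonds change, the electronic energy at B3LYP-D3(BJ)/def2-SVP in the gas phase stands at 14.0 kcal/mol above the minimum at the reactant end of the path; C1-C6 is 1.68 Å long (bond order 0.72), C1-C3 is 2.13 Å long (0.16). The point at 76% of that stretch is not the path's end: its energy stands 5.0 kcal/mol above the minimum at the product end of the path. For the whole step, the calculation gives a reaction energy that comes to 9.0 kcal/mol in electronic energy between the minima at the two ends of the path at B3LYP-D3(BJ)/def2-SVP in the gas phase.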